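Which bonds change in the step `Fc1cccc([CH2:6][OH:5])c1.C/[CH:3]=[N:9]/C>>Fc1cccc([CH:6]=[O:5])c1.C[CH2:3][NH:9]C`, what barrier does it have in two kinds of calculation, and what is to be allowed for on a next step of its class?

In the alcohol `[OH:5][CH2:6]c1cccc(F)c1`, the carbon C6 carries a benzene ring, a hydroxyl group made up of O5 and H5, and two hydrogens, one of which is H6. The ring also carries a fluorine atom, and one ring carbon lies between the carbon bearing that fluorine and the carbon bonded to C6. In the imine `C/[CH:3]=[N:9]/C`, C3 and N9 are joined by a double bond. C3 carries a methyl group and one hydrogen, while N9 carries a methyl group and bears no hydrogen.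

The step drawn here, read from left to right, is an uncatalysed transfer of two hydrogens from an alcohol to an imine.

The hydrogen H6 passes from carbon to carbon: H6-C6 breaks and H6-C3 forms. The hydrogen H5 passes from oxygen to nitrogen: O5-H5 breaks and H5-N9 forms. C6-O5 rises to a double bond, and C3-N9 drops to a single bond. The second hydrogen on C6 and the hydrogen already on C3 stay in place, and the ring, the fluorine atom and both methyl groups have no bond on the list of changes. What is new in the aldehyde `[O:5]=[CH:6]c1cccc(F)c1` is the double bond from C6 to O5, with one hydrogen left on C6. What is new in the amine `C[CH2:3][NH:9]C` is the second hydrogen on C3 and the hydrogen on N9, which is now joined to C3 by a single bond.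

Gas phase, electronic energies, barriers from the separated molecules; the geometries come from B3LYP-D3(BJ)/def2-SVP.

This step's barrier is 23.3 kcal/mol at B3LYP/def2-SVP and 15.7 kcal/mol at B3LYP-D3(BJ)/def2-SVP: it moves by -7.6 kcal/mol.

The 62 steps of its class computed alike show -6.7 kcal/mol in the median for that change, eight of ten between -8.2 kcal/mol and -5.8 kcal/mol: this step lies inside that span.

What to allow for on a next step of this class computed alike: 1.5 kcal/mol around the barrier at B3LYP/def2-SVP with the class's median added, as in eight of ten or more of these steps.

For this step too the sum came within the allowance: 16.6 kcal/mol, 0.9 kcal/mol from its barrier at B3LYP-D3(BJ)/def2-SVP; taken as it is, the barrier at B3LYP/def2-SVP misses that at B3LYP-D3(BJ)/def2-SVP by 7.6 kcal/mol; this step is itself among the 62 steps counted. B3LYP-D3(BJ)/def2-SVP puts this step's barrier too low: on the same geometries ωB97M-V/def2-TZVP gives 26.3 kcal/mol.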